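In `COC(=O)[c:8]1nc[cH:2][n:3][n:1]1`, a six-membered ring with three nitrogen atoms, a methyl ester group sits on C8, which lies between N1 and the unlabelled ring nitrogen, while C2 carries a hydrogen and is bonded to N3. In `CC[C:9]#[CH:6]`, a terminal alkyne, an ethyl group sits on C9 and a hydrogen on C6. The reaction as drawn is `COC(=O)[c:8]1nc[cH:2][n:3][n:1]1.CC[C:9]#[CH:6]>>CC[c:9]1[cH:2]cn[c:8](C(=O)OC)[cH:6]1.[N:3]#[N:1]`. As drawn, from left to right, this step is a Diels-Alder reaction of a triazine or pyridazine with an alkyne in which dinitrogen leaves in the same kinetic step. From the saddle point the path followed at this level leads down to the aromatic ring and dinitrogen and passes the bicyclic adduct's geometry without stopping at a minimum. The product side holds two molecules. One is `CC[c:9]1[cH:2]cn[c:8](C(=O)OC)[cH:6]1`, a pyridine ring, six-membered with one nitrogen atom, carrying the methyl ester group on C8 and the ethyl group on C9. The other is dinitrogen, `[N:3]#[N:1]`, made up of N1 and N3. The new bonds are C8-C6 and C2-C9, which join the two alkyne carbons to two carbons of the triazine ring. The bonds C8-N1 and N3-C2 are gone on the product side. N1-N3, a ring bond in the triazine, is the triple bond of dinitrogen in the products. C6-C9, the triple bond of the alkyne, is a ring bond of the pyridine, in which C6 stands between the ester-bearing C8 and the ethyl-bearing C9. By reaction energy is meant the difference between the separate, relaxed molecules of the two sides; electronic energies in the gas phase are used throughout; one set of geometries, optimised at B3LYP-D3(BJ)/def2-SVP, serves both levels. The reaction energy of this step is -101.1 kcal/mol at B3LYP/def2-SVP, -104.4 kcal/mol at B3LYP-D3(BJ)/def2-SVP, a shift of -3.3 kcal/mol. Within the class, over 156 counted steps, the median shift is -3.9 kcal/mol and eight of ten fall between -5.6 kcal/mol and -2.8 kcal/mol; among those counted, this step lies inside that span. With a further step of this class in hand, take 3.9 kcal/mol off its reaction energy at B3LYP/def2-SVP to estimate the one at B3LYP-D3(BJ)/def2-SVP, give or take 1.7 kcal/mol (how far that span reaches from its median); it is the shift's spread that the margin measures: how near either level comes to the true value is another matter. For this step the rule yields -101.1 kcal/mol less 3.9 kcal/mol, that is -105.0 kcal/mol, against -104.4 kcal/mol at B3LYP-D3(BJ)/def2-SVP; the difference, 0.6 kcal/mol, is inside the margin.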